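In `[CH:5]#[N+:8][NH-:4].COC[C:3](COC)=[O:2]>>COC[C:3]1(COC)[NH:4][N:8]=[CH:5][O:2]1`, no bond has to be broken outright, and the bonds to be made are C5-O2 and N4-C3. As drawn, from left to right, this step is a 1,3-dipolar cycloaddition of a nitrile imine to a carbonyl group. The nitrile imine `[CH:5]#[N+:8][NH-:4]` is a chain of three heavy atoms: C5 carries one hydrogen and a triple bond to N8, N8 bears the formal positive charge, and N4 carries one hydrogen and the formal negative charge. The ketone `COC[C:3](COC)=[O:2]` has C3 double-bonded to O2, and two identical methoxymethyl groups stand on C3. The new bonds join the carbon end of the chain to the carbonyl oxygen and its nitrogen end to the carbonyl carbon. O2-C3 drops to a single bond, and C5-N8 is a double bond in the product `COC[C:3]1(COC)[NH:4][N:8]=[CH:5][O:2]1`. That product is a five-membered ring, with the atoms in the order C3, N4, N8, C5, O2. The ring bears no formal charge, and C3 carries O2, N4 and the two methoxymethyl groups. The structures are the gas-phase ones throughout, and a solvent model is laid on them in single-point calculations; a barrier is counted from the separated molecules; every barrier here is an electronic energy at B3LYP-D3(BJ)/def2-SVP. In the gas phase this step's barrier is 2.1 kcal/mol; in a conductor-like polarizable continuum model of toluene it is 4.2 kcal/mol, and the shift is +2.1 kcal/mol. Among the steps counted for the class, 54 in all, the shift of the barrier has +1.6 kcal/mol as its median and +1.0 kcal/mol to +2.1 kcal/mol as the span of eight in ten; this step belongs to those counted and lies at the upper edge of that span. Where a further step of this class comes in, add 1.6 kcal/mol to the value in the gas phase, and the result estimates that step's barrier in the conductor-like model of toluene, plus or minus 0.6 kcal/mol, the span's greatest distance from the median; such a margin leaves the continuum model's own error aside. Worked through for this step, 2.1 kcal/mol plus 1.6 kcal/mol equals 3.7 kcal/mol; computed in the conductor-like model of toluene, the barrier is 4.2 kcal/mol, a distance of 0.5 kcal/mol, inside the margin; the barrier in the gas phase, left as it is, lies 2.1 kcal/mol from the value computed in the conductor-like model of toluene.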